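Let us begin with what the forecaster could see: the two structures, the bonds that change, the level, the medium and what was asked. It could see no number of the calculation, so every energy and every length was still open when it made its guesses.

Here is the step as we draw it on the board: `CO[C@@H:7]1[C:4](=O)[CH:5]=[C:9]1C(F)F>>CO/[CH:7]=[C:9](/C(F)F)[CH:5]=[C:4]=O`.

The step drawn here, read from left to right, is an electrocyclic ring opening of a cyclobutenone to a vinylketene.

Take the left side. The reactant has a four-membered ring. Its atoms, in order around the ring, are C4, C5, C9 and C7. C4 carries the carbonyl oxygen, C7 carries the methoxy group, and C9 carries the difluoromethyl group. C5 and C9 share the double bond of the ring.

Now the right side, where the ring has gone. C4-C7 breaks. C4-C5 rises to a double bond, C9-C7 rises to a double bond, and C5-C9 drops to a single bond. The oxygen stays on C4, and the methoxy group stays on C7, which now sits at one end of an open chain.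

The forecaster assumed that the parent ring without substituents would set the scale for the barrier. It reasoned that the methoxy group on C7 would act as a strong pi donor. It argued that C7 should develop partial positive character as the bond stretched, and that the oxygen lone pair would stabilise that charge. The forecaster expected a barrier below that of the parent ring. The difluoromethyl group on C9 was thought to have only a small effect on it. The forecaster expected a definite stretch of C4-C7 at the transition state, because the bond would have to lengthen before the pi system could reorganise. It concluded that the transition state would be central.

Let us go to the optimised structures and write the ring bond on the board. They carry a C4-C7 distance of 1.57 Å at the reactant end of the path and a C4-C7 distance of 2.12 Å at the transition state. The forecast of 2.05 Å for C4-C7 came out 0.07 Å too short, which counts as a hit.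

A word on our terms: charges are IAO charges and bond orders are Wiberg bond orders in the IAO basis, at B3LYP-D3(BJ)/def2-SVP. The saddle point has a C4-C7 bond order of 0.40 at the transition state. C4-C7 has covered 59% of the way to its product bond order. For the other three bonds on our list we read a C4-C5 bond order of 1.32, a C9-C7 bond order of 1.29 and a C5-C9 bond order of 1.42.

Where does the saddle point sit along the path? The blind forecast that the transition state would be central holds: the saddle point is central. The path has a single stage.

That leaves the energies, and they come with a convention of their own: the level is ωB97M-V/def2-TZVP//B3LYP-D3(BJ)/def2-SVP in the gas phase and the energies are given in electronic energy, unless something else is named; a barrier is counted from the minimum at the reactant end of the path. For the overall step we write down a reaction energy of -9.5 kcal/mol in electronic energy between the minima at the two ends of the path at ωB97M-V/def2-TZVP//B3LYP-D3(BJ)/def2-SVP in the gas phase. For the climb to the saddle point we write down a barrier of 36.3 kcal/mol in electronic energy above the minimum at the reactant end of the path at ωB97M-V/def2-TZVP//B3LYP-D3(BJ)/def2-SVP in the gas phase. The blind forecast of 27.0 kcal/mol for the barrier in electronic energy above the minimum at the reactant end of the path at ωB97M-V/def2-TZVP//B3LYP-D3(BJ)/def2-SVP in the gas phase came out 9.3 kcal/mol too low.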